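How does the hydrogen get across in this carbene, and what does the move cost?

Let us start with the drawing: `C[O:5][C:3][CH2:1]C1CCC1>>C[O:5]/[CH:3]=[CH:1]/C1CCC1`. On the left, C3 has two neighbours and no hydrogen. One neighbour is O5, which carries the methyl group of the methoxy group; the other is C1. C1 carries H1, a second hydrogen and the cyclobutyl group. That group is a four-membered ring, drawn unchanged on both sides.

As drawn, from left to right, this step is a 1,2-shift of hydrogen in a singlet carbene.

Now list what has to change. H1-C3 forms and H1-C1 breaks. C1-C3 rises to a double bond on the right of the drawing. O5-C3 is drawn single on both sides, and it stays an open question whether that bond takes any part in the step. Three more questions come from this list. Where does H1 stand at the saddle point between its two carbons? Does the charge on H1 shift on the way? And how much energy does the passage take?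

Take the geometry to begin with. The ends of the path give the scale: the calculation has an H1-C1 distance of 1.11 Å at the reactant end of the path and an H1-C3 distance of 1.09 Å at the product end of the path. At the saddle point, H1-C3 at the transition state, 1.31 Å, and H1-C1, 1.34 Å, are about the same. This structure has a single imaginary frequency of 1361i cm-1.

How far has each bond come in electronic terms? The bond orders are of Wiberg's kind, in the IAO basis and the charges are IAO charges, at B3LYP-D3(BJ)/def2-SVP. In the calculation, H1-C3 stands at 49% of its change in bond order at the transition state, and H1-C1 stands at 52% of its change in bond order. Where between reactant and product does the saddle point lie? This is a central transition state. The two bonds beside the moving hydrogen show a C1-C3 bond order of 1.43 at the transition state and an O5-C3 bond order of 1.19, and this settles the question about the oxygen side. Along the path the bonds change in one stage.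

What about the charge on the travelling hydrogen? The computed values are H1 with a charge of 0.13 e at the reactant end of the path and H1 with a charge of 0.22 e at the transition state. The carbon receiving it has C3 with a charge of -0.01 e at the reactant end of the path and C3 with a charge of -0.12 e at the transition state.

That leaves the energy. The level is ωB97M-V/def2-TZVP//B3LYP-D3(BJ)/def2-SVP in the gas phase and the energies are given in enthalpy, unless something else is named; a barrier is counted from the reactant at its lowest located minimum. How high is the climb? The calculation arrives at a barrier in enthalpy above the reactant at its lowest located minimum at ωB97M-V/def2-TZVP//B3LYP-D3(BJ)/def2-SVP in the gas phase that comes to 19.3 kcal/mol. And where does the step end? It ends at a reaction energy of -45.3 kcal/mol in enthalpy between the separate, relaxed molecules of the two sides at ωB97M-V/def2-TZVP//B3LYP-D3(BJ)/def2-SVP in the gas phase.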